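Start with what the forecaster had on the desk: the structures and the bonds that change. It had no energy, no length and no charge from any calculation, so you are about to follow a chain of reasoning made blind. You can look at the same drawing: `CC[C:9]1=[CH:5][CH:1]=[CH:7]C1.c1coc(C[CH:4]=[O:8])n1>>CC[C@@:9]12C[C@@H:7]([CH:1]=[CH:5]1)[C@H:4](Cc1ncco1)[O:8]2`.

The step drawn here, read from left to right, is a hetero-Diels-Alder reaction of a diene with a heterodienophile.

Partner A is `CC[C:9]1=[CH:5][CH:1]=[CH:7]C1`, which bears C1, C5, C7 and C9, and partner B is `[O:8]=[CH:4]Cc1ncco1`, which bears C4 and O8.

Now read the labels with me. C9 carries the ethyl group, and C9, C5, C1 and C7 make up the diene unit inside a five-membered ring. C4 is the aldehyde carbon and O8 is its oxygen. Two bonds form, C7-C4 and C9-O8. C1-C5 rises to a double bond, while C7-C1, C5-C9 and C4-O8 each drop to a single bond.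

What would you make of that with no computer at hand? The forecaster reasoned that the ethyl group on C9 would push electron density through the diene and leave C7 as the most nucleophilic carbon. C4 should be the electrophilic end of the carbonyl group, so the forecaster expected the stronger contact between C7 and C4. It expected a short C7-C4 distance at the transition state and a clearly longer C9-O8 distance. How high should the barrier be? The forecaster reasoned that a carbonyl group without an acid would be a poor partner, and it reasoned that joining two molecules would cost entropy. Both should push the barrier up. The forecaster concluded that one bond running ahead of the other should mean a central transition state.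

Now turn to the calculation, and begin with the saddle point. The optimised structure has C7-C4 at 1.94 Å at the transition state. The forecast of 2.05 Å for C7-C4 turned out 0.11 Å too long, which counts as a hit. The second new contact stands with C9-O8 at 2.15 Å. The forecast of 2.45 Å for C9-O8 turned out 0.30 Å too long. For scale, the finished bonds come to C7-C4 at 1.56 Å at the product end of the path and C9-O8 at 1.47 Å.

How far have the bonds come at that point? The bond orders are of Wiberg's kind, in the IAO basis and the charges are IAO charges, at B3LYP-D3(BJ)/def2-SVP. You find C7-C4 with a bond order of 0.53 at the transition state and C9-O8 with a bond order of 0.28. C7-C4 has covered 55% of the way to its product bond order, and C9-O8 has covered 31% of the way to its product bond order. On average the two forming bonds stand at 43% of their change in bond order, and the structure has a synchronicity of 0.73 at the transition state. The blind forecast that the transition state would be central holds: the saddle point is central. The path runs in one stage.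

What about the bonds of the diene unit? There you read C1-C5 with a bond order of 1.47 at the transition state, C7-C1 with a bond order of 1.31 and C5-C9 with a bond order of 1.39, and the carbonyl group has C4-O8 with a bond order of 1.41.

And the charge? Partner A has given up 0.30 e of charge at the transition state, and partner B has taken up 0.30 e of charge at the transition state. At the carbonyl oxygen you read -0.38 e on O8 at the reactant end of the path, then -0.50 e on O8 at the transition state. Which pairing of frontier orbitals lies closer? The gap from the HOMO of partner A to the LUMO of partner B at B3LYP-D3(BJ)/def2-SVP, 4.6 eV, is smaller than the gap from the HOMO of partner B to the LUMO of partner A at B3LYP-D3(BJ)/def2-SVP, 6.4 eV.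

That brings us to energies. From here on, energies are given in free energy (harmonic, 1 M) at ωB97M-V/def2-TZVP//B3LYP-D3(BJ)/def2-SVP in the gas phase and a barrier is counted from the separated molecules, unless something else is named. What does it take to bring the partners into this shape, and what comes back? The 21.2 kcal/mol of electronic energy to distort partner A, the 18.1 kcal/mol of electronic energy to distort partner B and the electronic interaction energy of -27.0 kcal/mol between them add up to the barrier of 12.3 kcal/mol in electronic energy above the separated molecules at B3LYP-D3(BJ)/def2-SVP in the gas phase. Across the whole step, the calculation gives a 0.4 kcal/mol reaction energy at ωB97M-V/def2-TZVP//B3LYP-D3(BJ)/def2-SVP in the gas phase, in free energy (harmonic, 1 M), between the separate, relaxed molecules of the two sides.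

So how high is the climb in free energy? With the saddle point and the minima on both sides kept as optimised at B3LYP-D3(BJ)/def2-SVP, the barrier in free energy (harmonic, 1 M) above the separated molecules in the gas phase comes to 25.7 kcal/mol at B3LYP-D3(BJ)/def2-SVP, 29.2 kcal/mol at M06-2X/6-311+G(d,p), 29.6 kcal/mol at ωB97X-D/6-311+G(d,p), 31.5 kcal/mol at ωB97X-D/def2-TZVP and 29.5 kcal/mol at ωB97M-V/def2-TZVP. The blind forecast of 31.0 kcal/mol for the barrier in free energy (harmonic, 1 M) above the separated molecules at ωB97M-V/def2-TZVP//B3LYP-D3(BJ)/def2-SVP in the gas phase turned out 1.5 kcal/mol too high, which counts as a hit. The transition state computed for this step is the exo one; the endo one lies lower in energy.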